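A: In `C[N+:6](C)([CH2-:4])[CH2:3][CH2:8]C1CC1>>C[N:6](C)[CH3:4].C1CC1[CH:8]=[CH2:3]`, H8-C4 forms, H8-C8 breaks and C3-N6 breaks. C8-C3 rises to a double bond.

B: Read me the ends of those bonds. What does N6 carry on the left?

A: N6 bears a formal plus charge and four carbons: two methyl groups, C3 and C4. C4 is a methylene carbon with the formal minus charge. C3 is joined to C8, and C8 carries H8 and the three-membered ring. On the right, N6 has three carbons and no charge, and C4 has become a methyl group by taking H8. C3 and C8 are the two alkene carbons, with C8 on the three-membered ring.

B: So H8 passes from C8 to C4, and C3-N6 breaks. What class of step is that?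

A: The step drawn here, read from left to right, is an alpha',beta elimination of a free ammonium ylide over five centres, the ylide carbon taking the beta hydrogen, giving an alkene and a tertiary amine.

B: On which structures do the energies stand?

A: The saddle point and the minima on both sides were optimised at B3LYP-D3(BJ)/def2-SVP in gas phase. Each other level is a single point on those geometries.

B: Then two questions are open. How high is the barrier at that level? What do M06-2X/6-31G(d) and M06-2X/def2-TZVP give for this saddle point?

A: Unless something else is named, an energy here is an electronic energy at B3LYP-D3(BJ)/def2-SVP in the gas phase, and a barrier is counted from the reactant at its lowest located minimum. The calculation gives a 7.4 kcal/mol barrier in electronic energy above the reactant at its lowest located minimum at B3LYP-D3(BJ)/def2-SVP in the gas phase.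

B: And at M06-2X/6-31G(d)?

A: There the step has a 15.3 kcal/mol barrier in electronic energy above the reactant at its lowest located minimum at M06-2X/6-31G(d)//B3LYP-D3(BJ)/def2-SVP in the gas phase.

B: And at M06-2X/def2-TZVP?

A: The step carries a 16.2 kcal/mol barrier in electronic energy above the reactant at its lowest located minimum at M06-2X/def2-TZVP//B3LYP-D3(BJ)/def2-SVP in the gas phase.

B: Now the two ends of the path. What does the reaction energy come to, level by level?

A: The step starts with a reaction energy of -41.7 kcal/mol in electronic energy between the separate, relaxed molecules of the two sides at B3LYP-D3(BJ)/def2-SVP in the gas phase. Next comes a reaction energy of -39.0 kcal/mol in electronic energy between the separate, relaxed molecules of the two sides at M06-2X/6-31G(d)//B3LYP-D3(BJ)/def2-SVP in the gas phase. The remaining level gives a reaction energy of -37.8 kcal/mol in electronic energy between the separate, relaxed molecules of the two sides at M06-2X/def2-TZVP//B3LYP-D3(BJ)/def2-SVP in the gas phase.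

B: Back to the barrier. How far does each single point stand from the geometry's own level?

A: Going from B3LYP-D3(BJ)/def2-SVP to M06-2X/6-31G(d)//B3LYP-D3(BJ)/def2-SVP, in electronic energy in the gas phase, raises the barrier, counted from the reactant at its lowest located minimum, by 7.9 kcal/mol.

B: And the other one?

A: Going from B3LYP-D3(BJ)/def2-SVP to M06-2X/def2-TZVP//B3LYP-D3(BJ)/def2-SVP, in electronic energy in the gas phase, raises the barrier, counted from the reactant at its lowest located minimum, by 8.8 kcal/mol.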